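How high is the barrier of this step, and how does that number move with the method and the medium?

The groups come first. In `CC(=O)/[CH:5]=[N+:7](/C)[O-:4]`, C5 carries an acetyl group and a hydrogen, and it is double-bonded to N7. N7 has the formal positive charge and also carries a methyl group, while O4 on N7 has the formal negative charge. In `C[C:1]#[C:3]C1OCCO1`, C1 carries a methyl group, and C3 carries a five-membered ring with two oxygen atoms, joined through the carbon between those oxygens. The product is `CC(=O)[C@@H:5]1[N:7](C)[O:4][C:1](C)=[C:3]1C1OCCO1`, with a new five-membered ring made of C5, N7, O4, C1 and C3 and a double bond between C1 and C3.

As drawn, from left to right, this step is a 1,3-dipolar cycloaddition of a nitrone to an alkyne.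

Two bonds form, C5-C3 and O4-C1, and C5-N7 drops to a single bond.

The forecaster reasoned that the acetyl group would make the nitrone electron-poor and that this should help the barrier. It reasoned that an internal alkyne with its acetal group would raise the barrier. The forecaster reasoned that trading pi bonds for two sigma bonds and a ring would release energy. It thought that the lost conjugation of the nitrone would temper that release.

Now the height of the climb. For the numbers, what follows is electronic energy at ωB97M-V/def2-TZVP on geometries from B3LYP-D3(BJ)/def2-SVP in the gas phase, with each barrier counted from the complex of the two partners, wherever nothing else is named. The calculation finds a 17.8 kcal/mol barrier in electronic energy above the complex of the two partners at ωB97M-V/def2-TZVP//B3LYP-D3(BJ)/def2-SVP in the gas phase.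

The blind forecast of 17.0 kcal/mol for the barrier in electronic energy above the complex of the two partners at ωB97M-V/def2-TZVP//B3LYP-D3(BJ)/def2-SVP in the gas phase came out 0.8 kcal/mol too low, which counts as a hit.

The method is the next thing to vary: keeping the structures of the saddle point and of the minima on both sides as B3LYP-D3(BJ)/def2-SVP gave them, the barrier in electronic energy above the complex of the two partners in the gas phase is 16.9 kcal/mol at B3LYP-D3(BJ)/def2-SVP, 14.6 kcal/mol at PBE0-D3(BJ)/def2-SVP, 18.4 kcal/mol at ωB97X-D/def2-SVP and 17.8 kcal/mol at ωB97M-V/def2-TZVP. Taking the functionals in turn, in electronic energy in the gas phase, the change from B3LYP-D3(BJ)/def2-SVP to PBE0-D3(BJ)/def2-SVP//B3LYP-D3(BJ)/def2-SVP lowers the barrier, counted from the complex of the two partners, by 2.3 kcal/mol. In the same comparison, in electronic energy in the gas phase, the change from B3LYP-D3(BJ)/def2-SVP to ωB97X-D/def2-SVP//B3LYP-D3(BJ)/def2-SVP raises the barrier, counted from the complex of the two partners, by 1.5 kcal/mol.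

The last thing to vary is the medium. For acetonitrile, the barrier, counted from the complex of the two partners, moves by 0.3 kcal/mol on the way from the gas phase into a conductor-like polarizable continuum model of acetonitrile, at B3LYP-D3(BJ)/def2-SVP, in electronic energy: the two values count as about the same; the barrier, counted from the complex of the two partners, moves by 0.8 kcal/mol on the way from the gas phase into the SMD (solvation model based on density) continuum model of acetonitrile, at B3LYP-D3(BJ)/def2-SVP, in electronic energy: the two values count as about the same. For toluene, the barrier, counted from the complex of the two partners, moves by 0.2 kcal/mol on the way from the gas phase into a conductor-like polarizable continuum model of toluene, at B3LYP-D3(BJ)/def2-SVP, in electronic energy: the two values count as about the same; the barrier, counted from the complex of the two partners, moves by 0.6 kcal/mol on the way from the gas phase into the SMD (solvation model based on density) continuum model of toluene, at B3LYP-D3(BJ)/def2-SVP, in electronic energy: the two values count as about the same.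

Where does the step lead? The path ends with a reaction energy of -39.6 kcal/mol in electronic energy between the minima at the two ends of the path at B3LYP-D3(BJ)/def2-SVP in the gas phase. The calculation also reaches a reaction energy of -45.1 kcal/mol in electronic energy between the minima at the two ends of the path at ωB97M-V/def2-TZVP//B3LYP-D3(BJ)/def2-SVP in the gas phase.

The blind forecast of -45.0 kcal/mol for the reaction energy in electronic energy between the minima at the two ends of the path at ωB97M-V/def2-TZVP//B3LYP-D3(BJ)/def2-SVP in the gas phase came out 0.1 kcal/mol too high, which counts as a hit.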